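`Clc1ccc([CH2:6][C:2]Cl)cc1`

What does it cost a hydrogen to cross from C6 to C2? Let us put the step on the board, reading from left to right: `Clc1ccc([CH2:6][C:2]Cl)cc1>>Clc1ccc(/[CH:6]=[CH:2]/Cl)cc1`.

As drawn, from left to right, this step is a 1,2-shift of hydrogen in a singlet carbene.

We start with what the drawing tells us. On the left, C2 carries a chlorine and has C6 as its only carbon neighbour. C6 carries two hydrogens, one of them H6, and a benzene ring with a chlorine of its own. On the right, the former H6 sits on C2, and C6 keeps its other hydrogen and the ring. H6-C6 breaks and H6-C2 forms. C6-C2 rises to a double bond. So the whole event plays out on two neighbouring carbons and the hydrogen that passes between them, with the chlorine on the receiving carbon and the ring on the giving one.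

By bond order is meant the Wiberg bond order in the IAO basis, by charge the IAO charge, at B3LYP-D3(BJ)/def2-SVP.

That leaves us several questions for the board. Where does H6 stand at the saddle point? How far has each bond changed there? Which atoms take up charge along the way? How high is the pass, and where does the path come down?

Take the geometry. The optimised saddle point has a single imaginary frequency of 1007i cm-1 and H6-C2 at 1.35 Å and H6-C6 at 1.29 Å at the transition state. For yardsticks we go to the two ends of the path, with an H6-C6 distance of 1.12 Å at the reactant end of the path and an H6-C2 distance of 1.09 Å at the product end of the path.

Now the bond orders at that same point. Here we read an H6-C2 bond order of 0.42 at the transition state and an H6-C6 bond order of 0.48, and the carbon-carbon link shows a C6-C2 bond order of 1.40. In terms of progress, H6-C2 has made 41% of its change in bond order, and H6-C6 has made 44% of its change in bond order. Where between reactant and product does this structure lie? The transition state is central, and the path has a single stage.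

What about the charges on the three atoms involved? For C6 we write a charge of -0.26 e on C6 at the reactant end of the path beside a charge of -0.13 e on C6 at the transition state. For C2 the pair is a charge of -0.14 e on C2 at the reactant end of the path and a charge of -0.29 e on C2 at the transition state. H6 itself carries a charge of 0.19 e on H6 at the reactant end of the path and a charge of 0.25 e on H6 at the transition state.

We can turn to the energies now, starting with the convention: unless something else is named, barriers are counted from the minimum at the reactant end of the path and given in electronic energy, in the gas phase, at M06-2X/def2-TZVP//B3LYP-D3(BJ)/def2-SVP.

So, how high is the pass? The calculation gives a barrier of 7.1 kcal/mol at M06-2X/def2-TZVP//B3LYP-D3(BJ)/def2-SVP in the gas phase, in electronic energy, above the minimum at the reactant end of the path.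

And where does the step end? Taken from end to end, the path comes out with a -62.9 kcal/mol reaction energy at M06-2X/def2-TZVP//B3LYP-D3(BJ)/def2-SVP in the gas phase, in electronic energy, between the minima at the two ends of the path.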